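`O=[C:1]1O[CH:7]=[C:5](O)[CH:2]1O`

How high is the barrier when C1 moves from C2 over to C7, and what does the transition state look like?

Let us begin with what the forecaster could see, and what it could not. It saw the structures, the bonds that change, the level, the medium and the question, and it saw no number from the calculation. The step as drawn is `O=[C:1]1O[CH:7]=[C:5](O)[CH:2]1O>>O=[C:1]1O[CH:7]1/[C:5](O)=[CH:2]/O`.

Read the left side slowly. C1 carries the carbonyl oxygen and sits in a five-membered ring with the ring oxygen, C7, C5 and C2. C5 and C2 each carry a hydroxyl group, and C5 and C7 share the ring double bond. On the right side, the C1-C7 bond forms and the C2-C1 bond breaks, so the ring now holds three atoms: C1, the ring oxygen and C7. C5-C7 drops to a single bond, and C2-C5 rises to a double bond outside the ring.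

The forecaster reasoned that C1 would migrate across C2, C5 and C7. It reasoned that no conjugated system would be there to ease this shift. The forecaster thought that C1 would have to stay partly bonded to both C2 and C7 in a bridged geometry. The forecaster argued that the three-membered ring would cost more than the hydroxyl groups could give back, and it expected that cost to rule the barrier. The forecaster pictured a late transition state that would look like the product more than the reactant. It expected the forming C1-C7 bond to be fairly short at that point, and it expected the breaking C2-C1 bond to be appreciably stretched.

Now to the calculation, and to energies. Unless something else is named, an energy here is an electronic energy at ωB97M-V/def2-TZVP on geometries from B3LYP-D3(BJ)/def2-SVP in the gas phase, and a barrier is counted from the minimum at the reactant end of the path. The climb from the reactant comes out as a barrier in electronic energy above the minimum at the reactant end of the path at ωB97M-V/def2-TZVP//B3LYP-D3(BJ)/def2-SVP in the gas phase that comes to 72.9 kcal/mol. The blind forecast of 55.0 kcal/mol for the barrier in electronic energy above the minimum at the reactant end of the path at ωB97M-V/def2-TZVP//B3LYP-D3(BJ)/def2-SVP in the gas phase lies 17.9 kcal/mol under the calculated value. For the two ends of the path, the calculation gives a reaction energy in electronic energy between the minima at the two ends of the path at ωB97M-V/def2-TZVP//B3LYP-D3(BJ)/def2-SVP in the gas phase that comes to 27.0 kcal/mol.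

Next come the distances. The bond that breaks has a C2-C1 distance of 1.54 Å at the reactant end of the path and then a C2-C1 distance of 2.18 Å at the transition state. The forecast of 2.20 Å for C2-C1 is 0.02 Å longer than the calculated value and counts as a hit. The new bond has a C1-C7 distance of 1.46 Å at the product end of the path and then a C1-C7 distance of 1.81 Å at the transition state. The forecast of 2.05 Å for C1-C7 is 0.24 Å longer than the calculated value.

What about the electrons? The bond orders are of Wiberg's kind, in the IAO basis and the charges are IAO charges, at B3LYP-D3(BJ)/def2-SVP. The optimised structure has a bond order of 0.45 for C1-C7 at the transition state and a bond order of 0.33 for C2-C1. Between the other carbons it has a bond order of 1.30 for C2-C5 and a bond order of 1.36 for C5-C7. On the carbon that moves, the charge goes from 0.51 e on C1 at the reactant end of the path to 0.47 e on C1 at the transition state. Its new partner goes from -0.06 e on C7 at the reactant end of the path to -0.10 e on C7 at the transition state.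

That leaves the look of the transition state. Along the path the bonds change in one stage. C1-C7 stands at 49% of its change in bond order at the transition state, and C2-C1 stands at 65% of its change in bond order. The two forming and breaking bonds have made 57% of their change in bond order on average, with a synchronicity of 0.86 at the transition state. The blind forecast that the transition state would be late does not hold: the saddle point is central.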